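`[H]/N=[CH:3]\[NH:7]C/[CH:8]=[N:1]/[H]`

The open-chain reactant carries an imine group at one end, with C8 double-bonded to N1 and one hydrogen on each of these atoms; a methylene group stands next to C8 and joins it to N7, which bears one hydrogen and is bonded to C3, and C3 bears one hydrogen and a double bond to a further nitrogen with a hydrogen of its own: `[H]/N=[CH:3]\[NH:7]C/[CH:8]=[N:1]/[H]>>[H]/N=[CH:3]\[NH:1][C@H:8]1C[NH:7]1`. This step is classed by the bonds that change in it: two carbon-nitrogen bonds form, a carbon-nitrogen bond breaks and a carbon-nitrogen double bond becomes a single bond; the other members are steps that start from one molecule, taken from a public data set and computed anew, that share this pattern. The class takes in which changing bonds share an atom and leaves out all else in a structure; in size the members go up to 10 non-hydrogen atoms. Reactant and product are isomers, and one molecule is the whole of the step. The N7-C3 bond breaks, and the C3-N1 bond forms in the same step. The N7-C8 bond forms at the carbon of the imine group, and C8-N1 drops to a single bond. At the saddle point the reacting atoms N7, C8, N1 and C3 form a ring of four atoms.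

New in the product is a ring of three atoms, made up of N7, C8 and the methylene carbon. N7 now bears one hydrogen and two ring bonds. C8 bears one hydrogen and N1, and it is drawn as a stereocentre. N1 bears one hydrogen and links C8 to C3, and C3 now bears N1 in place of N7. Measured from the minimum at the reactant end of the path, the two barriers share one level, B3LYP-D3(BJ)/def2-SVP in the gas phase, which also gave geometries and harmonic frequencies; in this class one molecule passes through the saddle point. The zero-point energy is the vibrational energy left at absolute zero; the saddle point's share less the starting point's is added to the electronic barrier. -1.7 kcal/mol: that is the correction of this step, whose barrier is 77.7 kcal/mol in electronic energy and 76.0 kcal/mol with zero-point energy. The class is counted over 97 steps: their median correction is -1.9 kcal/mol, and four in five of them fall between -3.4 kcal/mol and -1.0 kcal/mol; the step told here lies inside that range. To estimate a further step of this class, take 1.9 kcal/mol off its electronic barrier and expect to be within 1.5 kcal/mol, as for at least four in five counted steps. For this step the median correction gives 75.8 kcal/mol, the computed barrier 76.0 kcal/mol: a gap of 0.2 kcal/mol, inside the margin.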